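`O=[C:7]=[CH:9]F.FC(F)[CH:1]=[O:2]>>O=[C:7]1[C@H:9](F)[C@@H:1](C(F)F)[O:2]1`

`C[CH:9]=[C:7]=O.FC(F)[CH:1]=[O:2]>>C[C@@H:9]1[C:7](=O)[O:2][C@H:1]1C(F)F`

The two reactions shown share their class: either one, taken from left to right as drawn, is a [2+2] cycloaddition of a ketene with a carbonyl compound to a beta-lactone.

Both reactions have the same aldehyde on the left-hand side, difluoroacetaldehyde, whose carbon C1 bears the difluoromethyl group. Beside it stands a ketene: fluoroketene in the fluoro member, methylketene in the methyl member. The right-hand side of each reaction is one molecule, with a four-membered ring of three carbons and one oxygen. Two bonds are present there that the left-hand side lacks: the new bond C9-C1 and the new bond C7-O2. C9-C7 drops to a single bond, and C1-O2 drops to a single bond. The one group that is changed is the substituent on C9: a fluorine atom in the fluoro member, a methyl group in the methyl member. On both sides of each reaction it sits on C9, an atom whose bonds change.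

Gas phase and electronic energy are common to the four reaction energies; structures are not part of the comparison: reactants and products are those optimised at B3LYP-D3(BJ)/def2-SVP for both levels; reaction energies are ranked with their signs, the more negative being the lower, and not ranked at 1.0 kcal/mol or less apart; either member's reaction energy is a difference between the separate, relaxed molecules of the two sides: right-hand side less left-hand side.

The fluoro member has a reaction energy of -48.6 kcal/mol at B3LYP-D3(BJ)/def2-SVP, the methyl member one of -39.9 kcal/mol; the difference comes to 8.7 kcal/mol, and the lower value belongs to the fluoro member.

Taken at ωB97M-V/def2-TZVP, the reaction energy is -48.6 kcal/mol in the fluoro member's case and -39.7 kcal/mol in the methyl member's; the two differ by 8.9 kcal/mol, with the fluoro member the lower.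

The difference, the methyl member's reaction energy less the fluoro member's, is itself a reaction energy: that of a formal exchange, the methyl member's reaction run forwards and the fluoro member's run backwards.

As the level changes, the fluoro member's reaction energy shifts by 0.0 kcal/mol, the methyl member's by +0.2 kcal/mol; that takes the difference from +8.7 kcal/mol to +8.9 kcal/mol: a change of 0.2 kcal/mol.

In this class, where 461 pairs of 357 reactions are counted, signs aside, the median is 0.8 kcal/mol for a reaction energy's shift and 0.4 kcal/mol for a difference's change, and 0.9 kcal/mol bounds the change in eight pairs out of ten; a lower member is named at B3LYP-D3(BJ)/def2-SVP in 393 pairs; at ωB97M-V/def2-TZVP that member stays lower in 382, gives way in none, and the call is too close in 11; this pair is part of that count.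

For a pair of the class that was not counted, the difference at ωB97M-V/def2-TZVP can be put equal to the one at B3LYP-D3(BJ)/def2-SVP, a rule that is off by 0.9 kcal/mol or less eight times out of ten; in 382 of the 393 ranked pairs the lower member stays the same; single reaction energies are shifted at least twice as much, 0.8 kcal/mol against 0.4 kcal/mol in the median; agreement between the two settings is counted; the accuracy of either level is a separate matter.

The rule, applied to this pair, misses by 0.2 kcal/mol, within the 0.9 kcal/mol allowed; the fluoro member stays the lower member, at B3LYP-D3(BJ)/def2-SVP and at ωB97M-V/def2-TZVP.

How often such an estimate holds was counted on some computed cases of the class; for further cases it may hold less often.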